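I start with what is drawn. The propyl member pairs `CCC[C:3](=[C:2]=[O:1])[C:4](C)=[O:9]` with acetylene, `[CH:6]#[CH:5]`. C3 carries the propyl group. It sits between C2, the ketene carbon bearing O1, and C4, the acetyl carbon bearing O9 and a methyl group. The trifluoromethyl member is `C[C:4](=[O:9])[C:3](C(F)(F)F)=[C:2]=[O:1]`, with acetylene again. That is the one change: a trifluoromethyl group on C3 where propyl stood. Now the step as drawn: `CCC[C:3](=[C:2]=[O:1])[C:4](C)=[O:9].[CH:6]#[CH:5]>>CCC[c:3]1[c:2](=[O:1])[cH:5][cH:6][o:9][c:4]1C`. Two bonds form, O9-C6 and C2-C5. The product has a six-membered ring. So the changed group stands on C3, an atom that gets no new partner, right next to C2, which does.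

The forecaster reasoned that the chain from O9 to C2 would act as an electron-poor diene. It expected that diene to supply the empty orbital and acetylene the filled one. Anything pulling density out of the chain should lower the barrier. A propyl group on C3 should push density in and make C2 a bit less electrophilic. A trifluoromethyl group should drain density through C3 and lower the empty orbital. The forecaster concluded that the electronic effect would decide the pair. It expected the trifluoromethyl member to have the lower barrier, and it guessed the size of the gap as well.

Energies are given in electronic energy at ωB97M-V/def2-TZVP//B3LYP-D3(BJ)/def2-SVP in the gas phase, unless something else is named, and a barrier is counted from the separated molecules. The blind forecast that the trifluoromethyl member would have the lower barrier holds: the barrier in electronic energy above the separated molecules at ωB97M-V/def2-TZVP//B3LYP-D3(BJ)/def2-SVP in the gas phase for the trifluoromethyl member, 22.4 kcal/mol, is lower than that for the propyl member, 25.0 kcal/mol. On the size of the gap, the blind forecast of 2.5 kcal/mol for the gap by which the trifluoromethyl member would lie below the other, both barriers taken in electronic energy above the separated molecules at ωB97M-V/def2-TZVP//B3LYP-D3(BJ)/def2-SVP in the gas phase, came out 0.1 kcal/mol too small, which counts as a hit. I go from the propyl group to the trifluoromethyl group on C3, and the barrier in electronic energy above the separated molecules at ωB97M-V/def2-TZVP//B3LYP-D3(BJ)/def2-SVP in the gas phase of the trifluoromethyl member lies 2.6 kcal/mol below that of the propyl member.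

Now I open up the two saddle points. By bond order is meant the Wiberg bond order in the IAO basis, at B3LYP-D3(BJ)/def2-SVP. C3 is bonded to C2. The bond I ask about is C2-C5, then O9-C6, and then how evenly the two change. I set the members side by side, and the two members are about the same in the O9-C6 distance, the C2-C5 distance, the mean share of their change in bond order that the two forming bonds have made and the synchronicity, all at the transition state. Within the trifluoromethyl member, at the transition state of the trifluoromethyl member, O9-C6 is less advanced than C2-C5. On the position along the path, the transition state is early in both members.

Then I look at where the step ends: the reaction energy in electronic energy between the separate, relaxed molecules of the two sides at ωB97M-V/def2-TZVP//B3LYP-D3(BJ)/def2-SVP in the gas phase for the trifluoromethyl member, -56.4 kcal/mol, is higher than that for the propyl member, -59.0 kcal/mol. Last, I put the two barriers side by side again, and the barrier in electronic energy above the separated molecules at B3LYP-D3(BJ)/def2-SVP in the gas phase for the trifluoromethyl member, 15.1 kcal/mol, is lower than that for the propyl member, 18.2 kcal/mol.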